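Here is the step on the board, and we will take it slowly: `COC(=O)[C:8](S(C)(=O)=O)=[N+:6]=[N-:7].C[C:3]#[CH:4]>>COC(=O)[C@@:8]1(S(C)(=O)=O)[N:6]=[N:7][CH:4]=[C:3]1C`.

On seeing these structures the forecaster thought of C8 above all. That one carbon carries the ester group and the methylsulfonyl group, and it is joined to the nitrogen pair N6 and N7. The forecaster reasoned that these two groups would make C8 strongly electrophilic, which is probably mistaken, as the electrophilic end of such a diazo compound is normally the terminal nitrogen, N7. On that premise it pictured an empty orbital concentrated on C8 meeting the filled orbital of the alkyne, though the empty orbital probably lies mainly on the nitrogens instead. The forecaster expected C8-C3 to be short at the saddle point and N7-C4 to be considerably longer.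

Let us read off the drawing what has to happen. Two bonds form, C8-C3 and N7-C4. C8-N6 drops to a single bond, and C3-C4 drops from a triple to a double bond. The product is a ring of five atoms. The new carbon-carbon bond goes to C3, the alkyne carbon that bears the methyl group, while N7 goes to the terminal carbon C4.

Still taking C8 for the electrophile, the forecaster reasoned that the methyl group would raise the electron density at C4, so the alkyne would prefer to offer C4 to C8. The joining drawn here should then be the less favoured one. The methyl group should also come into close contact with the quaternary centre being built at C8. Both effects should push the barrier up. The forecaster reasoned that the step would be strongly exothermic, and it expected an early saddle point with long forming bonds.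

Now we turn to the calculation.

As drawn, from left to right, this step is a 1,3-dipolar cycloaddition of a diazo compound to an alkyne.

Partner A is `COC(=O)[C:8](=[N+:6]=[N-:7])S(C)(=O)=O`, which bears N6, N7 and C8, and partner B is `[CH:4]#[C:3]C`, which bears C3 and C4. The path runs in one stage.

How far apart do the reacting atoms stand at the saddle point? The optimised structure has C8-C3 at 2.34 Å at the transition state, and the forecast of 2.20 Å for C8-C3 came out 0.14 Å too short, which counts as a hit. At the other end of the alkyne we find N7-C4 at 2.10 Å. The forecast of 2.55 Å for N7-C4 came out 0.45 Å too long. For scale, the product end of the path has C8-C3 at 1.49 Å at the product end of the path and N7-C4 at 1.42 Å.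

We want the bonding as well as the distances, and by bond order is meant the Wiberg bond order in the IAO basis, by charge the IAO charge, at B3LYP-D3(BJ)/def2-SVP. On the board we write a C8-C3 bond order of 0.27 at the transition state and an N7-C4 bond order of 0.36. Among the bonds already in place the calculation has a C8-N6 bond order of 1.20, a C3-C4 bond order of 2.49 and an N6-N7 bond order of 2.27. How far have the two new bonds come? C8-C3 has made 26% of its change in bond order, and N7-C4 has made 32% of its change in bond order. On average the two forming bonds stand at 29% of their change in bond order, and the structure has a synchronicity of 0.91 at the transition state. The blind forecast that the transition state would be early holds: the saddle point is early.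

We come to the energies now. Unless something else is named, barriers are counted from the separated molecules and given in electronic energy, in the gas phase, at ωB97M-V/def2-TZVP//B3LYP-D3(BJ)/def2-SVP. What does it cost to bend each molecule into its saddle-point shape? The electronic distortion energy of partner B at B3LYP-D3(BJ)/def2-SVP in the gas phase, 11.1 kcal/mol, is smaller than that of partner A, 25.3 kcal/mol. Against that cost we set an electronic interaction energy of -21.5 kcal/mol between the two distorted partners at the transition state at B3LYP-D3(BJ)/def2-SVP in the gas phase. Among the frontier orbitals, the gap from the HOMO of partner B to the LUMO of partner A at B3LYP-D3(BJ)/def2-SVP, 4.6 eV, is smaller than the gap from the HOMO of partner A to the LUMO of partner B at B3LYP-D3(BJ)/def2-SVP, 8.8 eV. Across the whole step we write down a reaction energy of -48.0 kcal/mol at ωB97M-V/def2-TZVP//B3LYP-D3(BJ)/def2-SVP in the gas phase, in electronic energy, between the separate, relaxed molecules of the two sides.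

How high is the climb? We have two values to put on the board. The calculation opens with a 15.0 kcal/mol barrier at B3LYP-D3(BJ)/def2-SVP in the gas phase, in electronic energy, above the separated molecules. Beside it we write a 21.8 kcal/mol barrier at ωB97M-V/def2-TZVP//B3LYP-D3(BJ)/def2-SVP in the gas phase, in electronic energy, above the separated molecules. The blind forecast of 23.0 kcal/mol for the barrier in electronic energy above the separated molecules at ωB97M-V/def2-TZVP//B3LYP-D3(BJ)/def2-SVP in the gas phase came out 1.2 kcal/mol too high, which counts as a hit.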